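`O=[C:1]=[C:5](Cl)Cl.CC[C:3]#[C:2]C(=O)C(F)(F)F`

On C5 of `O=[C:1]=[C:5](Cl)Cl` sit two chlorine atoms, and beside C5 stands C1, which carries the oxygen. In `CC[C:3]#[C:2]C(=O)C(F)(F)F`, C3 carries the ethyl group and C2 carries a carbonyl group that ends in the trifluoromethyl group; C3 and C2 are joined by a triple bond. Side by side, the step reads `O=[C:1]=[C:5](Cl)Cl.CC[C:3]#[C:2]C(=O)C(F)(F)F>>CC[C:3]1=[C:2](C(=O)C(F)(F)F)[C:5](Cl)(Cl)[C:1]1=O`.

As drawn, from left to right, this step is a [2+2] cycloaddition of a ketene with an alkyne to a cyclobutenone.

Two new bonds form, C5-C2 and C1-C3. C5-C1 drops to a single bond, and C3-C2, drawn triple on the left, is drawn double on the right. The drawn product holds a ring of four carbon atoms, with both chlorines, the ethyl group and the trifluoromethyl ketone side chain still in place.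

How high is the climb to the saddle point between these two ends? And does that question have one answer or several?

An energy needs a stated convention. In this account, what follows is electronic energy at ωB97M-V/def2-TZVP on geometries from B3LYP-D3(BJ)/def2-SVP in the gas phase, with each barrier counted from the separated molecules, wherever nothing else is named. The climb comes out as a 19.3 kcal/mol barrier at ωB97M-V/def2-TZVP//B3LYP-D3(BJ)/def2-SVP in the gas phase, in electronic energy, above the separated molecules.

From where else can the count begin? The two partners also form a complex, a minimum at the reactant end of the path. Taken from there, the same saddle point has a 24.0 kcal/mol barrier at ωB97M-V/def2-TZVP//B3LYP-D3(BJ)/def2-SVP in the gas phase, in electronic energy, above the complex of the two partners.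

How far apart do the two zeros lie on the geometry's own level? Counted from the complex of the two partners the barrier in electronic energy at B3LYP-D3(BJ)/def2-SVP in the gas phase is 8.3 kcal/mol higher than counted from the separated molecules. One caution: in a basis of this size each partner borrows the other's basis functions once the two are close, which lowers the complex and the transition state by a few kcal/mol against the separated molecules (basis-set superposition).

The next question concerns the method, with the structures held fixed. What does each level make of the one saddle point? On the geometries optimised at B3LYP-D3(BJ)/def2-SVP, the saddle point's and those of the minima on both sides, the barrier in electronic energy above the separated molecules in the gas phase comes to 11.3 kcal/mol at B3LYP-D3(BJ)/def2-SVP, 10.6 kcal/mol at B3LYP-D3(BJ)/6-31G(d), 19.3 kcal/mol at M06-2X/def2-TZVP, 9.5 kcal/mol at PBE0-D3(BJ)/def2-SVP and 19.3 kcal/mol at ωB97M-V/def2-TZVP.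

How does each of these stand against the level that produced the geometries? The functional stays the same in the opening comparison: set against B3LYP-D3(BJ)/def2-SVP, B3LYP-D3(BJ)/6-31G(d)//B3LYP-D3(BJ)/def2-SVP moves the barrier, counted from the separated molecules, by 0.7 kcal/mol: the two values count as about the same; both barriers are in electronic energy in the gas phase. Two other functionals come next. Set against B3LYP-D3(BJ)/def2-SVP, M06-2X/def2-TZVP//B3LYP-D3(BJ)/def2-SVP raises the barrier, counted from the separated molecules, by 8.0 kcal/mol; both barriers are in electronic energy in the gas phase. Set against B3LYP-D3(BJ)/def2-SVP, PBE0-D3(BJ)/def2-SVP//B3LYP-D3(BJ)/def2-SVP lowers the barrier, counted from the separated molecules, by 1.8 kcal/mol; both barriers are in electronic energy in the gas phase.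

What happens to the barrier once a solvent continuum surrounds the molecules? Two solvents, each in two models, answer this. At B3LYP-D3(BJ)/def2-SVP, in electronic energy, a conductor-like polarizable continuum model of acetonitrile in place of the gas phase moves the barrier, counted from the separated molecules, by 0.3 kcal/mol: the two values count as about the same. Next, at B3LYP-D3(BJ)/def2-SVP, in electronic energy, the SMD (solvation model based on density) continuum model of acetonitrile in place of the gas phase moves the barrier, counted from the separated molecules, by 0.8 kcal/mol: the two values count as about the same. Then, at B3LYP-D3(BJ)/def2-SVP, in electronic energy, a conductor-like polarizable continuum model of toluene in place of the gas phase moves the barrier, counted from the separated molecules, by 0.1 kcal/mol: the two values count as about the same. Finally, at B3LYP-D3(BJ)/def2-SVP, in electronic energy, the SMD (solvation model based on density) continuum model of toluene in place of the gas phase moves the barrier, counted from the separated molecules, by 0.1 kcal/mol: the two values count as about the same.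

Where does the step lead, once the ring has closed?

The step has a -48.0 kcal/mol reaction energy at B3LYP-D3(BJ)/def2-SVP in the gas phase, in electronic energy, between the minima at the two ends of the path.

It also has a -48.7 kcal/mol reaction energy at ωB97M-V/def2-TZVP//B3LYP-D3(BJ)/def2-SVP in the gas phase, in electronic energy, between the minima at the two ends of the path.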